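`C[C:3]([N:6]1[CH2:5][CH2:1][N:7]([CH2:4][CH2:2]1)S(C)(=O)=O)(C)c1cc(-c2nc(nc(C)n2)N)c(Nc2cc(c(nc2)OC)F)nc1`

We start with the ring that moves, N6-C2-C4-N7-C1-C5, in this molecule: `C[C:3]([N:6]1[CH2:5][CH2:1][N:7]([CH2:4][CH2:2]1)S(C)(=O)=O)(C)c1cc(-c2nc(nc(C)n2)N)c(Nc2cc(c(nc2)OC)F)nc1`

The motion is a piperazine ring moving out of its chair. We see N6 and N7 facing each other across the ring, joined by the bridges C2-C4 and C1-C5, each bridge a pair of methylene groups. On N6 sits C3, a carbon carrying two methyl groups and tying the ring to a pyridine, which also bears an amino-linked fluoroarene and a triazine beside it. On N7 sits a methylsulfonyl group.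

The neural network potential OrbMol v2 supplied the structures and energies. Now we put our questions on the board. Which way does C3 point at the start? Where does the ring land? Do the two ring nitrogens change shape along the way? What does the trip cost?

In the chair, C3 on N6 is equatorial. A chair stands at the start and a twist-boat at the end. The potential was built to copy ωB97M-V in def2-TZVPD. We take the nitrogens in turn. The angle sum at N6 is about 340° in the chair, 338° at the saddle point and about 340° in the twist-boat. The sum of the three bond angles at N7 moves from about 350° through 356° at the saddle to about 355°. Now we turn to the energies.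

Gas-phase electronic energy is meant, measured from the starting form. The ring crosses an 8.9 kcal/mol barrier. The barrier is that of a single starting conformer. The second minimum sits 5.0 kcal/mol above the first. From there the ring faces a return barrier of 3.9 kcal/mol. The step ends before the opposite chair, which was not calculated.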